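The forecaster thought first of the silicon and of how readily it would take on a fifth neighbour. The step in question is `C[C:5](=[O:9])[N:8](C)[SiH2:2]c1ccc(Cl)cc1>>C/[C:5]([O:9][SiH2:2]c1ccc(Cl)cc1)=[N:8]\C`. The step drawn here, read from left to right, is a 1,3-shift of a silyl group from nitrogen to oxygen. As drawn, Si2 is bonded to N8 and carries two hydrogens and a chlorinated aryl ring, and O9 is the carbonyl oxygen on C5. C5 and N8 each carry a methyl group. The Si2-O9 bond forms and the Si2-N8 bond breaks, while N8-C5 rises to a double bond and C5-O9 drops to a single bond.

The forecaster pictured a silicon bound at once to the departing nitrogen and the approaching oxygen. It reasoned that the height of the climb would depend on how well silicon accepts that extra ligand. The forecaster thought the silicon would be open to attack with just two hydrogens and one aryl group on it. The forecaster argued that the chlorine on the ring should make that attack easier still. The amide oxygen should be a good donor, with the nitrogen lone pair pushing density onto it. The forecaster expected a cost from the acute angle at silicon in the small ring. The carbon-nitrogen bond would also have to give up its amide conjugation. The forecaster concluded with a figure for the barrier from that balance. The transition state should lie central on the path. The forecaster expected a stretched Si2-N8 bond at that point and a forming Si2-O9 bond slightly shorter than it. Silicon would bridge the two heteroatoms almost evenly.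

Lengths are what a chemist looks at first in an optimised structure. The bond that has to break starts with an Si2-N8 distance of 1.80 Å at the reactant end of the path. The transition state carries a single imaginary frequency of 212i cm-1 and has an Si2-N8 distance of 2.04 Å at the transition state. The forecast of 2.05 Å for Si2-N8 is 0.01 Å longer than the calculated value and counts as a hit. On the other side of the silicon, the transition state has an Si2-O9 distance of 1.91 Å. The forecast of 1.95 Å for Si2-O9 is 0.04 Å longer than the calculated value and counts as a hit. The product has an Si2-O9 distance of 1.72 Å at the product end of the path.

Lengths give only the outline, and the bonding comes next. The charges are IAO charges and the bond orders are of Wiberg's kind, in the IAO basis, at B3LYP-D3(BJ)/def2-SVP. At the transition state the silicon shows an Si2-O9 bond order of 0.47 at the transition state and an Si2-N8 bond order of 0.44. The carbon in the middle, C5, shows an N8-C5 bond order of 1.56 and a C5-O9 bond order of 1.26. Now the charges on the atoms that trade partners. Silicon has a charge of 0.88 e on Si2 at the reactant end of the path, then a charge of 0.92 e on Si2 at the transition state. The nitrogen has a charge of -0.43 e on N8 at the reactant end of the path, then a charge of -0.34 e on N8 at the transition state. The oxygen has a charge of -0.49 e on O9 at the reactant end of the path, then a charge of -0.54 e on O9 at the transition state.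

How far have the two bonds travelled at this point? Si2-O9 has covered 62% of the way to its product bond order. Si2-N8 has covered 48% of the way to its product bond order. On average the two forming and breaking bonds stand at 55% of their change in bond order. In the motion across the saddle, of the stretching of the two forming and breaking bonds in the imaginary mode, Si2-N8 makes up 54%. The two bonds come out with a synchronicity of 0.87 at the transition state. The path runs in one stage. The blind forecast that the transition state would be central holds: the saddle point is central.

Then the energy, the number a chemist wants when planning a reaction. What follows is electronic energy with zero-point energy at ωB97X-D/def2-SVP on geometries from B3LYP-D3(BJ)/def2-SVP in the gas phase, with each barrier counted from the reactant at its lowest located minimum, wherever nothing else is named. Moving the silicon from nitrogen to oxygen carries a reaction energy that comes to 6.6 kcal/mol between the reactant and the product, each at its lowest located minimum, in electronic energy with zero-point energy at ωB97X-D/def2-SVP//B3LYP-D3(BJ)/def2-SVP in the gas phase. Reactions are mostly run in a solvent, and that is the next question. Going from the gas phase to the SMD (solvation model based on density) continuum model of acetonitrile at B3LYP-D3(BJ)/def2-SVP, in electronic energy, moves the barrier, counted from the reactant at its lowest located minimum, by 0.8 kcal/mol: the two values count as about the same. Going from the gas phase to the SMD (solvation model based on density) continuum model of toluene at B3LYP-D3(BJ)/def2-SVP, in electronic energy, moves the barrier, counted from the reactant at its lowest located minimum, by 0.4 kcal/mol: the two values count as about the same. The last question is the choice of method.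

With the saddle point and the minima on both sides kept as optimised at B3LYP-D3(BJ)/def2-SVP, the barrier in electronic energy with zero-point energy above the reactant at its lowest located minimum in the gas phase comes to 13.5 kcal/mol at B3LYP-D3(BJ)/def2-SVP, 12.5 kcal/mol at B3LYP-D3(BJ)/6-31G(d), 14.8 kcal/mol at M06-2X/6-311+G(d,p), 10.7 kcal/mol at PBE0-D3(BJ)/def2-TZVP and 13.4 kcal/mol at ωB97X-D/def2-SVP. The blind forecast of 25.0 kcal/mol for the barrier in electronic energy with zero-point energy above the reactant at its lowest located minimum at ωB97X-D/def2-SVP//B3LYP-D3(BJ)/def2-SVP in the gas phase lies 11.6 kcal/mol over the calculated value.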